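`[H]/[N:3]=[CH:6]\[C:2](=[O:7])[NH2:9]`

Two bonds carry the skeletal change in this rearrangement: N9-N3 forms and C2-N9 breaks. In the reactant `[H]/[N:3]=[CH:6]\[C:2](=[O:7])[NH2:9]` the amino nitrogen N9 is attached to the carbonyl carbon C2, which is joined through C6 to the imine nitrogen N3. In the product `[O:7]=[C:2]=[CH:6][NH:3][NH2:9]` the same amino group stands on N3, and the carbon chain that it has left is written with two cumulated double bonds. The drawn structures show what goes along with the transfer: C2-C6 rises to a double bond, and C6-N3 drops to a single bond. The carbonyl oxygen O7 is drawn doubly bonded to C2 on both sides of the arrow.

The amino group therefore passes from one end of a three-atom chain to the other. At the saddle point four of the five labelled atoms form a ring, and a bond that changes only in its computed order, C2-O7, lies outside it. The saddle point and the minima on either side of it were optimised at B3LYP-D3(BJ)/def2-SVP. Every other level discussed below was applied to those same geometries, with no new optimisation.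

What remains open once the structures have been read is quantitative. How high is the barrier for moving an amino group across such a ring? How does the product end of the path stand in energy against the reactant end? And how does each answer depend on the level at which it is evaluated?

A convention is needed before any value is quoted: energies are given in electronic energy at B3LYP-D3(BJ)/def2-SVP in the gas phase, unless something else is named, and a barrier is counted from the minimum at the reactant end of the path. With this convention the optimised structures yield a barrier in electronic energy above the minimum at the reactant end of the path at B3LYP-D3(BJ)/def2-SVP in the gas phase that comes to 87.0 kcal/mol. The accompanying quantity for the two ends of the path is a 52.2 kcal/mol reaction energy in electronic energy between the minima at the two ends of the path at B3LYP-D3(BJ)/def2-SVP in the gas phase.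

The other levels are now taken in turn. The calculation gives a barrier in electronic energy above the minimum at the reactant end of the path at M06-2X/def2-TZVP//B3LYP-D3(BJ)/def2-SVP in the gas phase that comes to 91.0 kcal/mol. For the two minima there is a 50.9 kcal/mol reaction energy in electronic energy between the minima at the two ends of the path at M06-2X/def2-TZVP//B3LYP-D3(BJ)/def2-SVP in the gas phase. As to the difference, set against B3LYP-D3(BJ)/def2-SVP, M06-2X/def2-TZVP//B3LYP-D3(BJ)/def2-SVP raises the barrier, counted from the minimum at the reactant end of the path, by 4.0 kcal/mol, both in electronic energy in the gas phase.

The remaining level supplies a barrier in electronic energy above the minimum at the reactant end of the path at ωB97M-V/def2-TZVP//B3LYP-D3(BJ)/def2-SVP in the gas phase that comes to 89.2 kcal/mol, and beside it stands a 51.8 kcal/mol reaction energy in electronic energy between the minima at the two ends of the path at ωB97M-V/def2-TZVP//B3LYP-D3(BJ)/def2-SVP in the gas phase. For this one saddle point, set against B3LYP-D3(BJ)/def2-SVP, ωB97M-V/def2-TZVP//B3LYP-D3(BJ)/def2-SVP raises the barrier, counted from the minimum at the reactant end of the path, by 2.2 kcal/mol, both in electronic energy in the gas phase.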